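The cyclobutyl member: `O=[S:9]1(=O)[CH2:1][CH:5]=[CH:7][C@@H:8]1C1CCC1>>O=[S:9]=O.C1CC(/[CH:8]=[CH:7]/[CH:5]=[CH2:1])C1`. The 4-bromophenyl member: `O=[S:9]1(=O)[CH2:1][CH:5]=[CH:7][C@H:8]1c1ccc(Br)cc1>>O=[S:9]=O.Brc1ccc(/[CH:8]=[CH:7]/[CH:5]=[CH2:1])cc1`. Each of the two reactions drawn here, read from left to right, is a cheletropic loss of sulfur dioxide from a 3-sulfolene to a diene.

The single change between the two structures stands on C8: the cyclobutyl member carries a cyclobutyl ring there, the 4-bromophenyl member a 4-bromophenyl ring. The rest of the two reactants has the same connectivity. Each is a five-membered ring of S9, C1, C5, C7 and C8, and the sulfur atom S9 also bears two doubly bonded oxygen atoms. C1 is a methylene carbon, C5 and C7 each carry one hydrogen and share the ring's double bond, and C8 is a stereocentre with one hydrogen. In both reactions two bonds break, C1-S9 and C8-S9, and no bond forms between atoms that were apart. C1-C5 rises to a double bond, C7-C8 rises to a double bond, and C5-C7 drops to a single bond. The changed group is attached directly to C8, an atom of a breaking bond, while C1, the other such atom, carries hydrogens alone. The products of each reaction are sulfur dioxide and an open-chain diene running from C1 to C8, with a methylene end at C1 and the group on C8, trans to C5 across C7-C8.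

A barrier means, for both members, the height above the reactant at its lowest located minimum; a gap is called only where it is larger than 1.0 kcal/mol; the level and the medium stay the same throughout: B3LYP-D3(BJ)/def2-SVP, in the gas phase; the geometries come from B3LYP-D3(BJ)/def2-SVP for both kinds of energy, the harmonic frequencies from the same level; for the free energies every molecule counts as an ideal gas at 1 atm and 298.15 K. For the cyclobutyl member the barrier in electronic energy is 17.9 kcal/mol, for the 4-bromophenyl member it is 15.7 kcal/mol; between the two lies a gap of 2.2 kcal/mol, the 4-bromophenyl member being the lower. In free energy the barrier is 15.4 kcal/mol for the cyclobutyl member and 12.9 kcal/mol for the 4-bromophenyl member; between the two lies a gap of 2.5 kcal/mol, the 4-bromophenyl member being the lower. The cyclobutyl member's barrier moves by -2.5 kcal/mol from electronic energy to free energy, the 4-bromophenyl member's by -2.8 kcal/mol; with its sign, as the 4-bromophenyl member's barrier less the cyclobutyl member's, the gap reads -2.2 kcal/mol and then -2.5 kcal/mol: a move of 0.3 kcal/mol. Across 397 counted pairs of 293 reactions in this class, by size, the median move is 2.5 kcal/mol for a barrier and 0.4 kcal/mol for a gap, and eight gaps of ten move by 1.2 kcal/mol or less; where the gap is called in electronic energy, in 225 pairs, the order holds in free energy in 179, turns in none and is too close to call in 46; the count holds this pair too. Turning to a further pair of the class, the gap in free energy is estimated as the gap in electronic energy, plus or minus 1.2 kcal/mol in eight cases of ten; the barriers themselves move at least twice as far: 2.5 kcal/mol in the median against 0.4 kcal/mol; the 1.2 kcal/mol comes from the spread of the gaps' moves and holds nothing of the error of the harmonic treatment. Here the gap moves by 0.3 kcal/mol and so lies within the 1.2 kcal/mol that eight of ten keep; and the order stands: the lower barrier is the 4-bromophenyl member's in electronic energy and in free energy.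

How often such an estimate holds was counted on some computed cases of the class; for further cases it may hold less often.

Outside that comparison, on the same geometries, the more reliable ωB97M-V/def2-TZVP gives electronic barriers of 32.7 kcal/mol for the cyclobutyl member and 29.4 kcal/mol for the 4-bromophenyl member.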